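The groups at the reacting atoms can be read off the reaction as drawn, `C1C[C@H:7]2[CH2:4][CH2:9][C@@H:1]12>>C1C[CH:7]=[CH:1]1.[CH2:4]=[CH2:9]`: C1 and C7 are ring-fusion methine carbons, each carrying one hydrogen, and C4 and C9 are methylene carbons, each carrying two. Sorted by what happens to the bonds, this step stands with steps that start from one molecule, from two public data sets, recomputed at one level, in which likewise two carbon-carbon bonds break and two carbon-carbon single bonds become double bonds. For the class it counts which bonds change and which of them share an atom, nothing else in the molecule; no member has more than 10 non-hydrogen atoms.

The reactant is a saturated hydrocarbon of six carbons, built from two four-membered rings that share the bond C1-C7. One ring consists of C1, C7, C4 and C9; the other consists of C1, C7 and two unlabelled methylene carbons bonded to each other. C1 is bonded to C7, to C9 and to one of these unlabelled methylene groups, and C7 is bonded to C1, to C4 and to the other. C4 and C9 are bonded to each other. None of the four reacting atoms carries a heteroatom, a charge or a multiple bond. In the step, C1-C9 breaks and C4-C7 breaks, while C1-C7 rises to a double bond and C9-C4 rises to a double bond. The products are cyclobutene and ethene. In cyclobutene, the new double bond C1-C7 lies in a four-membered ring, and C1 and C7 each bear one hydrogen and one methylene neighbour. In ethene, the new double bond C9-C4 joins two methylene ends, each bearing two hydrogens. At the saddle point, C1, C7, C4 and C9 form a ring of four atoms.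

One level throughout, B3LYP-D3(BJ)/def2-SVP, geometries and harmonic frequencies included; 298.15 K, an ideal gas at 1 atm; in this class one molecule passes through the saddle point; each barrier is taken from the minimum at the reactant end of the path. To reach a free energy of activation the electronic barrier is corrected for zero-point energy, for thermal enthalpy and, through minus the temperature times its change, for entropy. -4.5 kcal/mol: that is the correction of this step, whose barrier is 99.3 kcal/mol in electronic energy and 94.8 kcal/mol in free energy. Taken alone the entropy term amounts to -0.8 kcal/mol; with one molecule, translation is kept and rotation nearly so, and what changes is vibration. -3.3 kcal/mol is the median correction over 63 of the class's steps, and -5.0 kcal/mol to -1.7 kcal/mol holds four in five of them; the step told here lies inside that range. On a further step of the class take 3.3 kcal/mol off the electronic barrier and keep a margin of 1.7 kcal/mol: that held in at least four of five counted steps. On this step the rule predicts 96.0 kcal/mol, the calculation finds 94.8 kcal/mol, 1.2 kcal/mol away, inside the margin.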